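`C[C@H:4]1[CH:9]=[CH:2][CH2:3][N:1]=[N:5]1>>C/[CH:4]=[CH:9]\[CH:2]=[CH2:3].[N:1]#[N:5]`

`Clc1cccc([C@@H:4]2[CH:9]=[CH:2][CH2:3][N:1]=[N:5]2)c1>>Clc1cccc(/[CH:4]=[CH:9]\[CH:2]=[CH2:3])c1.[N:1]#[N:5]`

Each of the two reactions drawn here, read from left to right, is a retro-Diels-Alder loss of dinitrogen from a 3,6-dihydropyridazine to a diene.

The methyl member and the 3-chlorophenyl member share one reactant core: a six-membered ring of four carbons and two adjacent nitrogens. Around the ring the labels run N1, N5, C4, C9, C2, C3 and back to N1. N1-N5 is drawn as a double bond, C9-C2 is drawn as the ring's other double bond, and C3 is a methylene carbon. Two bonds break, C4-N5 and C3-N1, and these two breaks cut the ring into two pieces. No link arises between atoms that were unbonded in the ring. C4-C9 rises to a double bond, and so does C2-C3. C9-C2 drops to a single bond, and N1-N5 rises to a triple bond.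

The one group that is changed sits directly on C4, an atom that loses its bond to N5. In the methyl member C4 bears a methyl group. In the 3-chlorophenyl member C4 bears a benzene ring, with chlorine meta to the point of attachment. The products are dinitrogen, made of N1 and N5, and an open-chain diene running C3, C2, C9, C4, with each member's group at the C4 end. Across C4-C9 that group and C2 are drawn on the same side.

Every barrier below is an electronic energy at B3LYP-D3(BJ)/def2-SVP; both media use one set of geometries, optimised in the gas phase; gaps of 1.0 kcal/mol or less are left uncalled; either member's barrier starts from the reactant at its lowest located minimum.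

In the gas phase the calculation gives 11.9 kcal/mol for the methyl member and 8.6 kcal/mol for the 3-chlorophenyl member; the 3-chlorophenyl member's is the lower by 3.3 kcal/mol.

For the methyl member the barrier in a conductor-like polarizable continuum model of acetonitrile is 14.1 kcal/mol, for the 3-chlorophenyl member it is 10.8 kcal/mol, a gap of 3.3 kcal/mol with the 3-chlorophenyl member as the lower.

Between the gas phase and the conductor-like model of acetonitrile the two barriers move by +2.2 kcal/mol (the methyl member) and +2.2 kcal/mol (the 3-chlorophenyl member); the gap, the 3-chlorophenyl member's barrier less the methyl member's, stays at -3.3 kcal/mol: unchanged to the tenth.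

Among 315 counted pairs that 253 reactions of the class form, by size, the median move is 1.9 kcal/mol for a barrier and 0.4 kcal/mol for a gap, and eight gaps of ten move by 0.8 kcal/mol or less; among the 144 pairs with a called gap in the gas phase the order is the same in the conductor-like model of acetonitrile for 124, the other way round for 1 and too close to call for 19; this pair is one of those counted.

Where a further pair of the class comes in, the gap in the conductor-like model of acetonitrile is estimated as the gap in the gas phase, plus or minus 0.8 kcal/mol in eight cases of ten; against a gap's 0.4 kcal/mol, a barrier's own median move is 1.9 kcal/mol: twice as much or more; the 0.8 kcal/mol comes from the spread of the gaps' moves and says nothing of the error of the continuum model.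

This pair's gap moves by 0.0 kcal/mol, within the allowance of 0.8 kcal/mol; and the order stands: the lower barrier is the 3-chlorophenyl member's in the gas phase and in the conductor-like model of acetonitrile.

How often such an estimate holds was counted on some computed cases of the class; for further cases it may hold less often.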